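The ring in which the bonds change is the six-membered ring of `O=[S@@]1OCC=C[C@H]1c1ccccc1F`, and the reaction as drawn is `O=[S@@:5]1[O:4][CH2:2][CH:3]=[CH:8][C@H:7]1c1ccccc1F>>O=[S:5]=[O:4].Fc1ccccc1/[CH:7]=[CH:8]\[CH:3]=[CH2:2]`. As drawn, from left to right, this step is a retro-hetero-Diels-Alder loss of sulfur dioxide from a sultine to a diene. In the reactant, S5 carries an oxygen outside the ring by a double bond, and its two ring neighbours are O4 and C7. O4 is joined to the methylene carbon C2, and C3 and C8 share the ring's double bond. C7 carries one hydrogen and a phenyl ring with a fluorine ortho to the point of attachment. S5 and C7 are both drawn as stereocentres. Two ring bonds break: C7-S5 and C2-O4. O4-S5 rises to a double bond. C7-C8 and C3-C2 each rise to a double bond, and C8-C3 drops to a single bond. The new molecules are sulfur dioxide, with S5 doubly bonded to each oxygen, and an open-chain diene with a methylene end at C2. Its C7 bears the fluorophenyl group, drawn cis to C3 across the new C7-C8 double bond. In this class one molecule passes through the saddle point; level, geometries and harmonic frequencies: B3LYP-D3(BJ)/def2-SVP, gas phase; both barriers count from the reactant at its lowest located minimum. The path computed for this step runs through the endo saddle point, though the exo one is lower in energy. At absolute zero the vibrations still hold energy, the zero-point energy; its change up to the saddle point corrects the electronic barrier. -1.7 kcal/mol: that is the correction of this step, whose barrier is 22.7 kcal/mol in electronic energy and 21.0 kcal/mol with zero-point energy. Four in five of 324 counted steps of the class show a correction from -1.9 kcal/mol to -1.5 kcal/mol, median -1.7 kcal/mol; this step's correction lies inside that range. For a further step of the class: its electronic barrier less 1.7 kcal/mol, margin 0.2 kcal/mol: enough in at least four of five counted steps. Checked on this step itself: 21.0 kcal/mol from the rule, 21.0 kcal/mol from the calculation, a distance of 0.0 kcal/mol, inside the margin.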